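`O=[C:7]1[CH2:5][C@@:8](c2ccccn2)(C(F)(F)F)[O:6]1`

C8 carries a pyridine ring and a trifluoromethyl group, C7 carries a carbonyl oxygen, and C5 lies between them as a methylene group: `O=[C:7]1[CH2:5][C@@:8](c2ccccn2)(C(F)(F)F)[O:6]1>>O=[C:7]=[CH2:5].FC(F)(F)[C:8](c1ccccn1)=[O:6]`. As drawn, from left to right, this step is a [2+2] cycloreversion of a beta-lactone to a ketene and a carbonyl compound.

Which atoms make up the ring of the reactant? There are four: C7, C5, C8 and O6, with O6 closing back onto C7. This is the beta-lactone `O=[C:7]1[CH2:5][C@@:8](c2ccccn2)(C(F)(F)F)[O:6]1`. C7 is its carbonyl carbon, and the oxygen outside the ring on C7 carries no label. O6 is the ring oxygen. C5 bears two hydrogens and is bonded to C7 and C8.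

What stands on C8? It bears four different groups: O6, C5, the trifluoromethyl group and the pyridine ring, which is attached through the ring carbon next to the pyridine nitrogen. C8 is the one stereocentre of the molecule.

Which bonds change? C5-C8 breaks and O6-C7 breaks. These two bonds share no atom. The remaining two bonds of the ring stay in place, and each changes its order: C5-C7 rises to a double bond, and C8-O6 rises to a double bond. No bond forms between atoms that are unbonded in the reactant.

What is new in the products? The ring is gone, and there are two molecules. In the ketene `[CH2:5]=[C:7]=O`, C7 now bears two double bonds, one to C5 and one to its oxygen. In the carbonyl compound `[O:6]=[C:8](c1ccccn1)C(F)(F)F`, C8 now bears O6 as its carbonyl oxygen and is a stereocentre no longer.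

Geometries from B3LYP-D3(BJ)/def2-SVP; on them electronic energies in the gas phase, barriers from the reactant at its lowest located minimum. 54.8 kcal/mol at B3LYP-D3(BJ)/def2-SVP, 51.8 kcal/mol at B3LYP-D3(BJ)/def2-TZVP: this step's barrier moves by -3.0 kcal/mol between the two. Eight of ten of the 164 steps of its class computed alike show a move between -3.6 kcal/mol and -2.3 kcal/mol, with a median of -2.8 kcal/mol: this step lies inside that span. Add the class's median to a barrier at B3LYP-D3(BJ)/def2-SVP: in eight of ten or more of these steps the sum lay within 0.8 kcal/mol of the barrier at B3LYP-D3(BJ)/def2-TZVP; on a next step of the class allow for as much. On this step itself 54.8 kcal/mol with the median added gives 52.0 kcal/mol, 0.2 kcal/mol from the 51.8 kcal/mol at B3LYP-D3(BJ)/def2-TZVP: within that allowance; without the median added the miss is 3.0 kcal/mol; this step is one of the 164 steps counted. With the geometries unchanged, a better level, ωB97M-V/def2-TZVP, gives this step a barrier of 59.4 kcal/mol.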